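The trifluoromethoxy member: `C[C:3](C)=[CH:2]OC(F)(F)F.C[C:10](=[O:6])[O:1][OH:5]>>C[C:3]1(C)[C@H:2](OC(F)(F)F)[O:5]1.C[C:10]([OH:6])=[O:1]`. The bromo member: `C[C:3](C)=[CH:2]Br.C[C:10](=[O:6])[O:1][OH:5]>>C[C:3]1(C)[C@@H:2](Br)[O:5]1.C[C:10]([OH:6])=[O:1]`. Taken from left to right as drawn, the one reaction is an epoxidation of an alkene by a peracid (the Prilezhaev reaction) and so is the other.

In both reactions the oxidant is the same: peracetic acid, in which C10 bears the carbonyl oxygen O6 and the peroxy chain runs through O1 and O5 to H5. On the left-hand side of the trifluoromethoxy member this peracid stands beside an alkene with a C3-C2 double bond and two methyl groups on C3; the left-hand side of the bromo member holds the same peracid and an alkene with the same C3 end. On the right-hand side each member has an epoxide and acetic acid. The epoxide is a three-membered ring of two carbons and one oxygen. For both members the right-hand side has three bonds that the left-hand side lacks: C3-O5, C2-O5 and H5-O6. Two bonds are gone: O5-H5 and O5-O1. C3-C2 drops to a single bond, O1-C10 rises to a double bond and C10-O6 drops to a single bond. The one group that is changed stands on C2, an atom whose bonds change: the trifluoromethoxy member has the trifluoromethoxy group there, bound through its oxygen, and the bromo member has a bromine atom. On the right-hand side the group remains on C2, now a ring atom bonded to O5.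

A difference of 1.0 kcal/mol or less is too close to call; above that, the lower reaction energy is the more negative or less positive one; reactants and products keep the structures optimised at B3LYP-D3(BJ)/def2-SVP, at whichever level their energy is computed; only the level changes; the reaction energies stay electronic and in the gas phase; one definition serves both members: right-hand side less left-hand side, taken between the separate, relaxed molecules of the two sides. For the reaction energy at B3LYP-D3(BJ)/def2-SVP the calculation returns -52.6 kcal/mol for the trifluoromethoxy member and -50.3 kcal/mol for the bromo member, so that the trifluoromethoxy member lies 2.3 kcal/mol lower. At ωB97M-V/def2-TZVP the trifluoromethoxy member shows a reaction energy of -55.1 kcal/mol, the bromo member one of -52.2 kcal/mol; the two differ by 2.9 kcal/mol, with the trifluoromethoxy member the lower. The difference, the bromo member's reaction energy less the trifluoromethoxy member's, is what a formal exchange would cost or give: the bromo member's reaction forwards together with the trifluoromethoxy member's backwards. The shifts from B3LYP-D3(BJ)/def2-SVP to ωB97M-V/def2-TZVP are -2.5 kcal/mol (the trifluoromethoxy member) and -1.9 kcal/mol (the bromo member); the difference reads +2.3 kcal/mol at B3LYP-D3(BJ)/def2-SVP and +2.9 kcal/mol at ωB97M-V/def2-TZVP and so changes by 0.6 kcal/mol. For this class the count runs over 570 pairs, which draw on 412 reactions: signs aside, the median is 1.8 kcal/mol for a reaction energy's shift and 0.2 kcal/mol for a difference's change, and 0.5 kcal/mol bounds the change in eight pairs out of ten; a lower member can be named at B3LYP-D3(BJ)/def2-SVP in 314 pairs: at ωB97M-V/def2-TZVP the same member is lower in 289, the other in none, and the call is too close in 25; this pair was itself counted. Given a further pair from this class, the difference at ωB97M-V/def2-TZVP can be put equal to the one at B3LYP-D3(BJ)/def2-SVP, a rule that is off by 0.5 kcal/mol or less eight times out of ten; the lower member stays the lower in 289 of 314 pairs that can be ranked; one reaction energy alone shifts by 1.8 kcal/mol in the median, at least double the 0.2 kcal/mol of a difference; the accuracy of either level is not what these counts test. Carried over unchanged, this pair's difference would be off by 0.6 kcal/mol, outside the 0.5 kcal/mol allowed; and the trifluoromethoxy member keeps the lower reaction energy from B3LYP-D3(BJ)/def2-SVP to ωB97M-V/def2-TZVP.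

How often such an estimate holds was counted on some computed cases of the class; for further cases it may hold less often.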